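The bonds you have to make and break stand in this drawing, `CC(C)(C)Oc1cc[c:5](-[c:1]2[n:6][o:4][c:9](=O)[o:3]2)s1>>CC(C)(C)Oc1cc[c:5]([N:6]=[C:1]=[O:3])s1.O=[C:9]=[O:4]`: C5-N6 forms, while C5-C1, N6-O4 and C9-O3 break. Read the left side with me. C1, N6, O4, C9 and O3 make up a five-membered ring, and C9 carries a doubly bonded oxygen outside that ring. C5 belongs to the sulfur ring, which also bears a tert-butoxy group, and that group stays untouched. On the left C5 is bonded to C1; on the right it is bonded to N6. What becomes of the remaining atoms? C1-O3 rises to a double bond, and O4-C9 rises to a double bond. The step drawn here, read from left to right, is a loss of carbon dioxide from a dioxazolone to an isocyanate (the Lossen type).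

How high is the pass on the way there, and how much does that figure depend on the level you ask? Both questions stay open until we have numbers. The saddle point and the minima on both sides were optimised at B3LYP-D3(BJ)/def2-SVP, and each other level in this case is a single point on those geometries. Unless something else is named, an energy here is an electronic energy at B3LYP-D3(BJ)/def2-SVP in the gas phase and a barrier is counted from the reactant at its lowest located minimum.

So what does the geometry's own level say? The calculation arrives at a barrier of 39.2 kcal/mol in electronic energy above the reactant at its lowest located minimum at B3LYP-D3(BJ)/def2-SVP in the gas phase. For the whole step you get a reaction energy that comes to -37.8 kcal/mol in electronic energy between the separate, relaxed molecules of the two sides at B3LYP-D3(BJ)/def2-SVP in the gas phase.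

Now keep the structures and change the level. What do you get at B3LYP/def2-SVP? On the same geometries you arrive at a barrier of 39.5 kcal/mol in electronic energy above the reactant at its lowest located minimum at B3LYP/def2-SVP//B3LYP-D3(BJ)/def2-SVP in the gas phase. The whole step comes out with a reaction energy that comes to -41.3 kcal/mol in electronic energy between the separate, relaxed molecules of the two sides at B3LYP/def2-SVP//B3LYP-D3(BJ)/def2-SVP in the gas phase. Going from B3LYP-D3(BJ)/def2-SVP to B3LYP/def2-SVP//B3LYP-D3(BJ)/def2-SVP, in electronic energy in the gas phase, moves the barrier, counted from the reactant at its lowest located minimum, by 0.3 kcal/mol: the two values count as about the same.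

Next, change the basis set: what about B3LYP/6-31G(d)? Here you find a barrier of 38.3 kcal/mol in electronic energy above the reactant at its lowest located minimum at B3LYP/6-31G(d)//B3LYP-D3(BJ)/def2-SVP in the gas phase. Across the step there is a reaction energy that comes to -36.1 kcal/mol in electronic energy between the separate, relaxed molecules of the two sides at B3LYP/6-31G(d)//B3LYP-D3(BJ)/def2-SVP in the gas phase. Going from B3LYP-D3(BJ)/def2-SVP to B3LYP/6-31G(d)//B3LYP-D3(BJ)/def2-SVP, in electronic energy in the gas phase, moves the barrier, counted from the reactant at its lowest located minimum, by 0.9 kcal/mol: the two values count as about the same.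

Finally, take another functional and another basis set at once: what does ωB97X-D/6-311+G(d,p) say? On those same geometries you now have a barrier of 41.7 kcal/mol in electronic energy above the reactant at its lowest located minimum at ωB97X-D/6-311+G(d,p)//B3LYP-D3(BJ)/def2-SVP in the gas phase. For the whole step it has a reaction energy that comes to -41.3 kcal/mol in electronic energy between the separate, relaxed molecules of the two sides at ωB97X-D/6-311+G(d,p)//B3LYP-D3(BJ)/def2-SVP in the gas phase. Going from B3LYP-D3(BJ)/def2-SVP to ωB97X-D/6-311+G(d,p)//B3LYP-D3(BJ)/def2-SVP, in electronic energy in the gas phase, raises the barrier, counted from the reactant at its lowest located minimum, by 2.5 kcal/mol.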